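In the reactant `CO[B:8](OC)[CH2:2]/[CH:9]=[CH:6]/c1ccncc1`, boron B8 carries two methoxy groups and the methylene carbon C2. C2 is joined to C9, and C9 is double-bonded to C6, which carries a hydrogen and a pyridine ring attached through the ring carbon opposite the ring nitrogen. The double bond is drawn trans. The product side is `CO[B:8](OC)[C@H:6](c1ccncc1)[CH:9]=[CH2:2]`. The step drawn here, read from left to right, is a 1,3-borotropic shift of an allylboron compound. The three carbons C2, C9 and C6 form a chain in both molecules, with boron on C2 in the reactant and on C6 in the product. The new bond B8-C6 forms in this step, and B8-C2 breaks. C2-C9 rises to a double bond, and C9-C6 drops to a single bond. C2 is now the methylene end of a vinyl group, and that vinyl group is attached to C6 through C9. C6 is bonded to four different groups in the product: the boron atom, the pyridine ring, a hydrogen and the vinyl group. It is a stereocentre, drawn with a defined configuration, and the reactant has no such centre. The two levels differ in how the energy is computed, not in the structures: the geometries are those of B3LYP-D3(BJ)/def2-SVP; reaction energies are differences between the reactant and the product, each at its lowest located minimum; the comparison is of electronic energies in the gas phase. This step's reaction energy reads 7.9 kcal/mol at B3LYP/def2-SVP and 5.7 kcal/mol at B3LYP-D3(BJ)/def2-SVP; that is a shift of -2.2 kcal/mol. For this class (211 counted steps), the same change of level shifts the reaction energy by -1.9 kcal/mol in the median, by -2.9 kcal/mol to -0.8 kcal/mol in eight of ten; this step, one of those counted, lies inside that span. Given a further step of the class, the class's rule gives that step's reaction energy at B3LYP-D3(BJ)/def2-SVP as the one at B3LYP/def2-SVP less 1.9 kcal/mol, give or take 1.1 kcal/mol, that span's farthest reach from its median; the margin is on the shift between the two levels alone, not on how accurate either level is. On this step: 7.9 kcal/mol less 1.9 kcal/mol gives 6.0 kcal/mol, against 5.7 kcal/mol at B3LYP-D3(BJ)/def2-SVP; the two values lie 0.3 kcal/mol apart, inside the margin.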